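`N#CC[N:4]=[N+:6]=[N-:9].COC(=O)C[C:3]#[CH:8]`

Start with what stays the same in both reactions, and keep the drawing in front of you. The alkyne is the same molecule each time, `COC(=O)C[C:3]#[CH:8]`. You can read off that C3 carries the methylene group linking it to the ester group, and that C8 is the terminal carbon with its hydrogen. The azide chain is also the same in both: N4, then N6 in the middle, then N9 at the end. Here is the cyanomethyl member: `N#CC[N:4]=[N+:6]=[N-:9].COC(=O)C[C:3]#[CH:8]>>COC(=O)C[c:3]1[n:4](CC#N)[n:6][n:9][cH:8]1`. And here is the methyl member: `C[N:4]=[N+:6]=[N-:9].COC(=O)C[C:3]#[CH:8]>>COC(=O)C[c:3]1[n:4](C)[n:6][n:9][cH:8]1`.

What do you see forming? In each drawing, N4-C3 forms and N9-C8 forms, and a five-membered ring closes.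

So what is changed? One group, the one on N4: cyanomethyl in `N#CC[N:4]=[N+:6]=[N-:9]`, methyl in `C[N:4]=[N+:6]=[N-:9]`. Where does it sit relative to the reacting atoms? Directly on one of them, on an atom that gains a bond. The cyano group stands one methylene group away from N4.

That leaves you with two open questions. What does this one swap do to the barrier? And what happens at the transition state, at the changed atom and at the other end of the azide?

Take the barrier now, and fix the convention: unless the sentence names something else, read every energy as electronic energy at ωB97M-V/def2-TZVP on geometries from B3LYP-D3(BJ)/def2-SVP in the gas phase and every barrier as measured from the separated molecules. In the calculation, going from the cyanomethyl member to the methyl member raises the barrier in electronic energy above the separated molecules at ωB97M-V/def2-TZVP//B3LYP-D3(BJ)/def2-SVP in the gas phase by 2.0 kcal/mol, from 15.7 kcal/mol to 17.7 kcal/mol.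

Now turn to the transition states, with one convention for the bonds: bond orders are Wiberg bond orders in the IAO basis, at B3LYP-D3(BJ)/def2-SVP. Where on the path do they lie? The transition state is early in both members.

Start with the bond on the changed atom, N4-C3, then take N9-C8 at the other end of the azide. Setting the two members side by side, the two members are about the same in the mean share of their change in bond order that the two forming bonds have made, the share of its change in bond order that N4-C3 has made, the share of its change in bond order that N9-C8 has made and the synchronicity, all at the transition state. Inside the methyl member alone, at the transition state of the methyl member, N9-C8 and N4-C3 are about equally far along.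

Where does the step end? Both drawings finish in the closed ring, and the calculation has it that the reaction energy in electronic energy between the separate, relaxed molecules of the two sides at ωB97M-V/def2-TZVP//B3LYP-D3(BJ)/def2-SVP in the gas phase for the cyanomethyl member, -78.2 kcal/mol, and that for the methyl member, -77.4 kcal/mol, are about the same.

How far does the barrier effect hang on the method? Put these two statements next to each other and judge for yourself: the barrier in electronic energy above the separated molecules at B3LYP-D3(BJ)/def2-SVP in the gas phase for the methyl member, 11.3 kcal/mol, is higher than that for the cyanomethyl member, 8.7 kcal/mol.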